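I begin with what the forecaster had in front of it. It could see the two structures and the bonds that change. It could see the level and the medium. It could see no number from the calculation. I will read the drawing the same way, one atom at a time, and I will keep the numbers back for now.

The reaction as drawn is `CS/[CH:1]=[CH:4]/[CH:5]=[CH2:8].O=C1NC(=O)[CH:9]=[CH:3]1>>CS[C@@H:1]1[CH:4]=[CH:5][CH2:8][C@@H:3]2C(=O)NC(=O)[C@H:9]12`.

As drawn, from left to right, this step is a Diels-Alder reaction.

Partner A is `[CH2:8]=[CH:5]/[CH:4]=[CH:1]/SC`, which bears C1, C4, C5 and C8, and partner B is `O=C1[CH:3]=[CH:9]C(=O)N1`, which bears C3 and C9.

I read partner A along its chain. It has four carbons in a row, C1, C4, C5 and C8, with two double bonds, C1-C4 and C5-C8. C1 carries the methylthio group. C8 is a bare methylene end. Now partner B. C3 and C9 share a double bond inside a five-membered ring. That ring also holds one nitrogen and two carbonyl groups, and each of C3 and C9 sits next to a carbonyl carbon.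

The bonds are clear from the drawing. C8-C3 forms and C1-C9 forms, and these two close a new six-membered ring. C5-C4 rises to a double bond. C8-C5, C4-C1 and C3-C9 each drop to a single bond.

Now the forecaster's reasoning. The forecaster reasoned that the sulfur lone pair would push electron density into partner A. It expected the two carbonyl groups to make partner B a strong acceptor. The forecaster judged the pairing well matched and expected a low barrier. The forecaster argued that the largest coefficient of partner A should sit at C8. C8-C3 should then run ahead and be the shorter forming bond. The sulfur should stabilise positive character at C1, and that would delay C1-C9. C1-C9 was expected to be appreciably longer. The forecaster reasoned that a strongly exothermic step should have a transition state resembling the separated partners. It expected both forming distances to be long and the saddle point to be early.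

I start with the bond at the methylene end. The optimised structure has a C8-C3 distance of 2.06 Å at the transition state. The forecast of 2.15 Å for C8-C3 is 0.09 Å longer than the calculated value and counts as a hit.

I move to the carbon that carries the sulfur. The calculation has a C1-C9 distance of 2.45 Å. The forecast of 2.45 Å for C1-C9 is exactly the calculated value and counts as a hit.

For scale, I set the finished bonds beside these: the adduct has a C8-C3 distance of 1.54 Å at the product end of the path and a C1-C9 distance of 1.56 Å.

How far have the bonds come at the saddle point? Here by bond order is meant the Wiberg bond order in the IAO basis, by charge the IAO charge, at B3LYP-D3(BJ)/def2-SVP. I read a bond order of 0.45 for C8-C3 at the transition state and a bond order of 0.25 for C1-C9. The two forming bonds have made 35% of their change in bond order on average. The blind forecast that the transition state would be early holds: the saddle point is early.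

Charge flow is my next question. Partner A has given up 0.21 e of charge at the transition state, and partner B has taken up 0.21 e of charge at the transition state.

That leaves the energies. Unless something else is named, barriers are counted from the separated molecules and given in electronic energy, in the gas phase, at ωB97M-V/def2-TZVP//B3LYP-D3(BJ)/def2-SVP. For the whole step I get a -45.6 kcal/mol reaction energy at ωB97M-V/def2-TZVP//B3LYP-D3(BJ)/def2-SVP in the gas phase, in electronic energy, between the separate, relaxed molecules of the two sides. For the climb, the calculation arrives at a 9.6 kcal/mol barrier at ωB97M-V/def2-TZVP//B3LYP-D3(BJ)/def2-SVP in the gas phase, in electronic energy, above the separated molecules. The blind forecast of 14.0 kcal/mol for the barrier in electronic energy above the separated molecules at ωB97M-V/def2-TZVP//B3LYP-D3(BJ)/def2-SVP in the gas phase lies 4.4 kcal/mol over the calculated value.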